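`[BH3-:8][NH3+:7].N#CC[N:1]=[CH2:2]`

Let us read the board. N1 carries a cyanomethyl group in one imine and a cyclopropyl group in the other, and C2 is a bare methylene end in both. Here is the cyanomethyl member as drawn: `[BH3-:8][NH3+:7].N#CC[N:1]=[CH2:2]>>[BH2:8][NH2:7].N#CC[NH:1][CH3:2]`. The cyclopropyl member has the imine `[CH2:2]=[N:1]C1CC1`, and the partner `[BH3-:8][NH3+:7]` is common to both. Two bonds form, H7-N1 and H8-C2, and two break, H7-N7 and B8-H8. The one change stands directly on N1, an atom that gains a bond in this step. In the cyanomethyl group, the cyano group sits one saturated carbon away from N1.

What should that change do? The forecaster reasoned that the cyano group would drain density from the lone pair on N1. That should leave N1 a worse proton acceptor, and the forecaster expected this loss to count for more than a more electrophilic C2. The forecaster thought the cyclopropyl group would keep N1 a reasonable proton acceptor. It concluded that the cyclopropyl member would have the lower barrier, and it guessed a size for the gap.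

We fix our energies first: energies are given in electronic energy at ωB97M-V/def2-TZVP//B3LYP-D3(BJ)/def2-SVP in the gas phase, unless something else is named, and a barrier is counted from the separated molecules. The blind forecast that the cyclopropyl member would have the lower barrier does not hold: the barrier in electronic energy above the separated molecules at ωB97M-V/def2-TZVP//B3LYP-D3(BJ)/def2-SVP in the gas phase for the cyanomethyl member, 7.7 kcal/mol, is lower than that for the cyclopropyl member, 13.2 kcal/mol. On the size of the gap, the blind forecast of 1.5 kcal/mol for the gap by which the cyclopropyl member would lie below the other, both barriers taken in electronic energy above the separated molecules at ωB97M-V/def2-TZVP//B3LYP-D3(BJ)/def2-SVP in the gas phase, came out 7.0 kcal/mol too large. Read from one member to the other, the barrier in electronic energy above the separated molecules at ωB97M-V/def2-TZVP//B3LYP-D3(BJ)/def2-SVP in the gas phase of the cyclopropyl member lies 5.5 kcal/mol above that of the cyanomethyl member.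

Now we look inside each transition state, and charges are IAO charges and bond orders are Wiberg bond orders in the IAO basis, at B3LYP-D3(BJ)/def2-SVP. The group stands on N1, and we start with the bond that forms there. The share of its change in bond order that H7-N1 has made at the transition state of the cyanomethyl member, 29%, is smaller than that at the transition state of the cyclopropyl member, 36%. The other bond at H7 is H7-N7, and the share of its change in bond order that H7-N7 has made at the transition state of the cyanomethyl member, 29%, is smaller than that at the transition state of the cyclopropyl member, 37%. We move on to H8 and its two bonds. The share of its change in bond order that H8-C2 has made at the transition state of the cyclopropyl member, 36%, is smaller than that at the transition state of the cyanomethyl member, 45%, and the share of its change in bond order that B8-H8 has made at the transition state of the cyclopropyl member, 40%, is smaller than that at the transition state of the cyanomethyl member, 48%.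

How evenly do the four bonds change in each member? At the transition state of the cyanomethyl member, B8-H8 and H8-C2 are about equally far along. H8-C2 is further along than H7-N7 at the transition state of the cyanomethyl member, and H7-N7 and H7-N1 are about equally far along at the transition state of the cyanomethyl member. Turning to the cyclopropyl member, H7-N1, H8-C2, H7-N7 and B8-H8 are about equally far along at the transition state of the cyclopropyl member. Where do both sit on the path? The transition state is early in both members.

Where does the step end? On the product side we draw `CNCC#N` and `CNC1CC1`, each with `BN`. The reaction energy in electronic energy between the separate, relaxed molecules of the two sides at ωB97M-V/def2-TZVP//B3LYP-D3(BJ)/def2-SVP in the gas phase for the cyanomethyl member, -34.9 kcal/mol, is lower than that for the cyclopropyl member, -30.8 kcal/mol. Back at the barriers for a moment, the barrier in electronic energy above the separated molecules at B3LYP-D3(BJ)/def2-SVP in the gas phase for the cyclopropyl member, 5.6 kcal/mol, is higher than that for the cyanomethyl member, -0.8 kcal/mol.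

Now we turn to the charges on the reacting atoms. The two members are about the same in the charge on H7, the charge on N7 and the charge on C2, all at the transition state. At N1, where the group stands, the charge on N1 at the transition state of the cyanomethyl member, -0.41 e, is more negative than that at the transition state of the cyclopropyl member, -0.36 e. That leaves boron. The charge on B8 at the transition state of the cyclopropyl member, -0.23 e, is more negative than that at the transition state of the cyanomethyl member, -0.18 e. Does the charge on B8 go along with the barrier here?

In this pair the lower barrier in electronic energy above the separated molecules at ωB97M-V/def2-TZVP//B3LYP-D3(BJ)/def2-SVP in the gas phase goes with the less negative charge on B8 at the transition state.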